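Look at the reactant `N[C:7](=N/[C:2](O)=[CH:3]/O)[NH2:4]` with me and read off what sits where. C7 carries two amino groups, one of them N4, and is doubly bonded to a nitrogen. That nitrogen is singly bonded to C2. C2 bears a hydroxyl group and is doubly bonded to C3, which bears a hydrogen and a second hydroxyl group. Now the product, `N[C:7]1=N[C:2]1(O)[CH:3](O)[NH2:4]`. C7, the imine nitrogen and C2 are joined into a ring of three atoms, and the amino group N4 stands on C3.

Which bonds have to change? C2-C7 forms. N4-C3 forms as well. C7-N4 breaks. The C2-C3 double bond drops to a single bond. At the transition state the reacting atoms C2, C3, N4 and C7 make up a ring of four atoms.

What would you say with nothing but these drawings? A forecaster tried it. The forecaster reasoned that the electrons of the double bond of the enol would push toward C7 and close the ring while the amino group left C7. It thought that the hydroxyl group on C3 would steady the positive character arising there, and that this would give N4 time to swing over. So it expected C7-N4 to change before N4-C3. It expected one transition state but two recognizable stages, ring closure with loss of the amino group and then its capture by C3. The forecaster judged that the small unsaturated ring and the lost conjugation would make the step cost much energy, and it concluded that the transition state should therefore be late. For the barrier it expected a very high value.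

Now walk the path from the reactant end. Two conventions come with us: by bond order is meant the Wiberg bond order in the IAO basis, and unless something else is named, an energy here is an electronic energy at B3LYP-D3(BJ)/def2-SVP in the gas phase, and a barrier is counted from the minimum at the reactant end of the path.

Where is the top, and where do the three bonds stand there? In the calculation, at 59% of the stretch of the path in which the bonds change the electronic energy at B3LYP-D3(BJ)/def2-SVP in the gas phase is 89.8 kcal/mol above the minimum at the reactant end of the path, with C2-C7 at 1.48 Å (bond order 0.81), N4-C3 at 2.05 Å (0.43), C7-N4 at 1.55 Å (0.82). Keep your eye on N4 as you read the two lengths it shares with C3 and C7.

How high is that as a barrier? The path's own level yields an 89.8 kcal/mol barrier in electronic energy above the minimum at the reactant end of the path at B3LYP-D3(BJ)/def2-SVP in the gas phase. A single-point energy on the same geometry gives an 86.1 kcal/mol barrier in electronic energy above the minimum at the reactant end of the path at ωB97M-V/def2-TZVP//B3LYP-D3(BJ)/def2-SVP in the gas phase. On the height, the blind forecast of 55.0 kcal/mol for the barrier in electronic energy above the minimum at the reactant end of the path at B3LYP-D3(BJ)/def2-SVP in the gas phase lies 34.8 kcal/mol under the calculated value.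

And the place of the summit on the way? The blind forecast that the transition state would be late does not hold: judged by how far the bond changes have come, the transition state is central.

Do the bonds change one after the other? For the ring closure and the arrival of the amino group, along the path C2-C7 changes before N4-C3. For the ring closure and the departure from C7, along the path C7-N4 lags behind C2-C7. That leaves the two bonds of N4 itself, and here the blind forecast that C7-N4 would change before N4-C3 along the path has the numbers leaning against it: at the transition state they put N4-C3 ahead, though not by enough on every measure for a firm call. As to the number of stages, the forecast that the path would run in two stages does not hold: along the path the bonds change in one stage.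

Finally go to the product end and look once again at the ring bond and at where N4 is attached: at 99% of the stretch of the path in which the bonds change the electronic energy at B3LYP-D3(BJ)/def2-SVP in the gas phase is 49.1 kcal/mol above the minimum at the reactant end of the path, with C2-C7 at 1.42 Å (bond order 0.95), N4-C3 at 1.48 Å (0.97), C7-N4 at 2.25 Å (0.09).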